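`c1c(C(N2CC(C2)N2C[CH2:1][N:7]([C:6](=[O:2])[c:4]3[n:3]ccs3)[CH2:5]C2)=O)ccc2c1oc(n2)-c1ccccc1`

On both sides of this step the same atoms hold the same bonds: a thiazole ring on the carbonyl carbon C6, a piperazine ring entered at N7, and past that ring an azetidine carrying a benzoxazole amide. Here is the molecule: `c1c(C(N2CC(C2)N2C[CH2:1][N:7]([C:6](=[O:2])[c:4]3[n:3]ccs3)[CH2:5]C2)=O)ccc2c1oc(n2)-c1ccccc1` The moving part is C6-N7, which joins the carbonyl to the piperazine. No bond forms or breaks: this is a rotation around the carbon-nitrogen bond in a tertiary amide. The carbonyl oxygen O2 stays on C6 throughout, and the ring methylene groups C5 and C1 hang from N7. OrbMol v2 (a neural network potential) provided both energies and geometries. At the start C5 stands on the side of O2, and at the end C1 does. C5 and C1 are alike in the drawing, so any gap between the ends comes from the shape of the rest.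

The forecaster began from the amide, reading the barrier as mainly the cost of breaking the resonance across C6-N7, and took a plain dialkyl amide in the gas phase as the yardstick. On the acyl side the forecaster saw offsetting pulls: the thiazole ring at C4 competed with N7 for the carbonyl, which brought the barrier down a little, while its electron-poor character made C6 demand the nitrogen lone pair, which pushed the barrier up a little. The ring looked compact enough to lie almost in the carbonyl plane, with its sulfur probably near O2 and N3 toward the piperazine, leaving little ground-state strain to release on turning. At the transition state the forecaster pictured N7 going pyramidal, its lone pair turned away from the carbonyl pi system, while the thiazole link to C6 gained conjugation. The swap of C5 and C1 seemed almost free of energy, as those methylene groups differed only through the distant azetidine and benzoxazole group, which could act only by weak electrostatics in the gas phase; the forecaster allowed a slight positive tilt because the start was the reference minimum. Finally, the axis was pictured losing its partial double-bond character and stretching toward a single-bond value at the transition state.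

The zero is the first minimum, in gas-phase electronic energy. The computation returns a 17.1 kcal/mol barrier. A single initial conformer lies behind the barrier. The guess of 15.5 kcal/mol for the barrier turned out 1.6 kcal/mol too low. The end lies 7.1 kcal/mol below the start. The profile carries a barrier of 24.2 kcal/mol for the way back. The guess for end minus start, 0.2 kcal/mol, came out 7.3 kcal/mol too high.

Start with the torsions. At the start the dihedral angle O2-C6-N7-C5 is about -5°, at the saddle point 61°, at the end about -175°. At the start the torsion O2-C6-N7-C1 is about 170°, at the transition state -68°, at the end about 10°. At the transition state both groups on N7 lean toward O2, one on each face of the carbonyl plane. Now the axis itself. C6-N7 moves from 1.35 Å at the start to 1.43 Å at the transition state and to 1.35 Å at the end. The guess for the axis at the transition state, 1.44 Å, was 0.01 Å too long. The angle sum at N7 is 360° at the start, about 335° at the saddle and 360° at the end. At the start C6-O2 is 1.22 Å, at the saddle point 1.20 Å, at the end 1.23 Å. C6-C4 runs from 1.50 Å at the start to 1.48 Å at the transition state and to 1.50 Å at the end. On the thiazole side, a turn about C6-C4 comes with the motion. The twist about C6-C4 (zero when flat) moves from about 15° through about 0° at the transition state to about 20°. The potential was built to copy ωB97M-V with def2-TZVPD. A last note for your file. Just one of the two ways over the top was calculated.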